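Which bonds have to be made and which have to be broken between the labelled atoms of `O=[C:5]=[CH2:6].COC[C:8]#[CH:4]>>COC[C:8]1=[CH:4][C:5](=O)[CH2:6]1`? The step drawn here, read from left to right, is a [2+2] cycloaddition of a ketene with an alkyne to a cyclobutenone.

Two bonds form: C6-C8 and C5-C4. Each of them runs from a carbon of the ketene to a carbon of the alkyne. No bond breaks outright. C6-C5 drops to a single bond, and C4-C8 goes from a triple bond to a double bond.

What does each molecule bring to these atoms? The ketene `[CH2:6]=[C:5]=O` is the parent compound. C5 has double bonds to C6 and to oxygen and carries no other group. C6 is a methylene end with two hydrogens.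

The alkyne `[CH:4]#[C:8]COC` is terminal. C4 carries one hydrogen. C8 carries a methoxymethyl group, whose methylene carbon stands between C8 and the ether oxygen. That group is the one substituent at the reacting atoms of the alkyne.

Which end of one molecule is joined to which end of the other? The methylene end C6 is joined to C8, the alkyne carbon with the methoxymethyl group. The carbonyl carbon C5 is joined to C4, the alkyne carbon with the hydrogen.

What is new in the product `COC[C:8]1=[CH:4][C:5](=O)[CH2:6]1`? A four-membered ring of carbon atoms now runs through C5, C6, C8 and C4. C5 is a ring ketone carbon. C4 and C8 share the ring double bond, and C6 is a ring methylene.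

Electronic energies in the gas phase, barriers from the separated molecules; both levels on geometries from B3LYP-D3(BJ)/def2-SVP. This step's barrier reads 30.7 kcal/mol at M06-2X/def2-TZVP and 29.3 kcal/mol at ωB97M-V/def2-TZVP, a move by -1.4 kcal/mol. Its class, 33 steps computed alike, has a median of -0.8 kcal/mol for that change, with eight of ten from -1.4 kcal/mol to +0.3 kcal/mol: this step lies at the lower edge of that span. For a next step of this class computed alike: add the class's median to the barrier at M06-2X/def2-TZVP and allow for 1.1 kcal/mol: in eight of ten or more of these steps the sum lay that near the barrier at ωB97M-V/def2-TZVP. This step's own sum, 29.9 kcal/mol, misses its barrier at ωB97M-V/def2-TZVP by 0.6 kcal/mol: within the allowance; without the median added the miss is 1.4 kcal/mol; this step is itself among the 33 steps counted.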